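`C[C:9](C(=[OH+])/[CH:1]=[CH:7]/c1ccccc1)=[CH2:5]`

Take the bonds by their labels: C5-C7 has to be made, and C5-C9 and C1-C7 are the two double bonds that each have to give up a bond, in the reaction `C[C:9](C(=[OH+])/[CH:1]=[CH:7]/c1ccccc1)=[CH2:5]>>C[C+:9]1C(O)=[CH:1][C@H:7](c2ccccc2)[CH2:5]1`.

As drawn, from left to right, this step is a Nazarov cyclisation.

The starting material is one cation, a protonated divinyl ketone. Its carbonyl carbon carries a double bond to oxygen, and that oxygen bears one hydrogen and the positive charge. On one side of the carbonyl carbon stands C9, which carries a methyl group and is double-bonded to C5, a terminal methylene with two hydrogens. On the other side stands C1, which bears one hydrogen and is double-bonded to C7. C7 bears one hydrogen and the phenyl ring, and the C1-C7 double bond is drawn E, with the phenyl ring and the carbonyl carbon on opposite sides. Read along the chain, the atoms run C5, C9, carbonyl carbon, C1, C7: five carbons, with C5 and C7 at the two ends. The methyl group and the phenyl ring are spectators as drawn, each staying on its own carbon.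

The new C5-C7 bond closes a five-membered carbocycle, drawn as `C[C+:9]1[CH2:5][C@@H:7](c2ccccc2)[CH:1]=C1O`. C5-C9 drops to a single bond, and C1-C7 drops to a single bond. C5 is now a ring methylene, and C7 is a ring carbon with a defined configuration, bearing its hydrogen and the phenyl ring. The carbon bearing oxygen now has a hydroxy group and a double bond to C1, an enol, and the positive charge is drawn on C9, next to its methyl group.

In this class one molecule passes through the saddle point; level, geometries and harmonic frequencies: B3LYP-D3(BJ)/def2-SVP, gas phase; both barriers count from the reactant at its lowest located minimum.

The energy that vibrations keep at absolute zero, the zero-point energy, differs between starting point and saddle point: that difference is added.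

In electronic energy 21.8 kcal/mol, with zero-point energy 20.5 kcal/mol: this reaction's correction comes to -1.3 kcal/mol.

In the 133 reactions counted for this class the median correction is -0.8 kcal/mol, four in five from -1.0 kcal/mol to -0.5 kcal/mol.

What to try on a further reaction of the class: take off 0.8 kcal/mol, allow a margin of 0.3 kcal/mol; at least four cases in five stayed inside that.

For this reaction the median correction gives 21.0 kcal/mol, the computed barrier 20.5 kcal/mol: a gap of 0.5 kcal/mol, outside the margin.

How often such an estimate holds was counted on some computed cases of the class; for further cases it may hold less often.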